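`C[C:2]1=[C:9](c2ncco2)[CH2:7][C:3](=[O:5])[CH2:4]1>>C[C:2]([C:9](c1ncco1)=[CH2:7])=[CH2:4].[C-:3]#[O+:5]`

`C[C:2]1=[C:9](c2ccc(C#N)cc2)[CH2:7][C:3](=[O:5])[CH2:4]1>>C[C:2]([C:9](c1ccc(C#N)cc1)=[CH2:7])=[CH2:4].[C-:3]#[O+:5]`

Taken from left to right as drawn, each of the two reactions is a cheletropic loss of carbon monoxide from a cyclic ketone to a diene.

Both reactions start from the same kind of ring: a five-membered cyclic ketone made of C2, C9, C7, C3 and C4, with O5 on C3, a double bond between C2 and C9, and a methyl group on C2. One such ketone stands on the left-hand side of each reaction, and two molecules stand on the right-hand side: an open-chain diene and carbon monoxide. C3 and O5 make up the carbon monoxide, while C4, C2, C9 and C7 make up the diene chain. Two bonds of the left-hand side are gone on the right: C7-C3 and C4-C3. C7-C9 and C2-C4, single bonds on the left, are double bonds on the right, with C7 and C4 as the methylene ends of the diene. C9-C2 drops to a single bond. C3-O5, a double bond on the left, is the triple bond of carbon monoxide on the right. The one group that is changed stands on C9. The oxazol-2-yl member carries an oxazole ring there, joined through the carbon between its nitrogen and oxygen. The 4-cyanophenyl member carries a benzene ring with a cyano group on the carbon opposite C9. On the left-hand side, the group therefore sits on an atom whose bonds change, next to C7 and C2. On the right-hand side, it sits on that same atom, the inner diene carbon C9.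

Reactants and products keep the structures optimised at B3LYP-D3(BJ)/def2-SVP, where their harmonic frequencies are computed as well; what is compared throughout is the reaction energy at B3LYP-D3(BJ)/def2-SVP in the gas phase; one definition serves both members: right-hand side less left-hand side, taken between the separate, relaxed molecules of the two sides; reaction energies are ranked with their signs, the more negative being the lower, and not ranked at 1.0 kcal/mol or less apart; in the zero-point-corrected energy each molecule's electronic energy is raised by the zero-point energy of its harmonic vibrations.

Taken in electronic energy, the reaction energy is 35.8 kcal/mol in the oxazol-2-yl member's case and 32.5 kcal/mol in the 4-cyanophenyl member's; the difference comes to 3.3 kcal/mol, and the lower value belongs to the 4-cyanophenyl member.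

In the zero-point-corrected energy, 32.0 kcal/mol is computed as the reaction energy of the oxazol-2-yl member, 28.8 kcal/mol as that of the 4-cyanophenyl member; the difference comes to 3.2 kcal/mol, and the lower value belongs to the 4-cyanophenyl member.

The 4-cyanophenyl member's reaction energy less the oxazol-2-yl member's equals the energy of an exchange on paper, in which the 4-cyanophenyl member's reaction runs forwards and the oxazol-2-yl member's backwards.

The step from electronic energy to the zero-point-corrected energy changes the reaction energy of the oxazol-2-yl member by -3.8 kcal/mol and that of the 4-cyanophenyl member by -3.7 kcal/mol; the difference was -3.3 kcal/mol and becomes -3.2 kcal/mol: a change of 0.1 kcal/mol.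

Within the class (320 counted pairs from 264 reactions), signs aside, the median is 4.1 kcal/mol for a reaction energy's shift and 0.1 kcal/mol for a difference's change, and 0.3 kcal/mol bounds the change in eight pairs out of ten; ranking is possible in electronic energy for 192 pairs: in the zero-point-corrected energy the ranking comes out the same in 178, opposite in none, too close to call in 14; this pair was itself counted for the class.

On a further pair from this class, the difference in electronic energy is kept as the estimate in the zero-point-corrected energy, with 0.3 kcal/mol either way covering eight cases out of ten; the ranking is kept in 178 of 192 ranked pairs; one reaction energy alone shifts by 4.1 kcal/mol in the median, at least double the 0.1 kcal/mol of a difference; what is measured is the change of the kind of energy, not the error of the harmonic treatment.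

In this pair the difference changes by 0.1 kcal/mol, within the rule's 0.3 kcal/mol; the 4-cyanophenyl member stays the lower member, in electronic energy and in the zero-point-corrected energy.

How often such an estimate holds was counted on some computed cases of the class; for further cases it may hold less often.

B3LYP-D3(BJ)/def2-SVP puts the electronic reaction energies too high: on the same geometries ωB97M-V/def2-TZVP gives +29.1 kcal/mol for the oxazol-2-yl member and +26.4 kcal/mol for the 4-cyanophenyl member.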